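Two bonds have to be made and one broken, and you read them straight off the reaction: `COC[C:5]#[C:1][CH2:7][B:8]1OCCO1.FC[CH:3]=[O:9]>>COC[C:5](=[C:1]=[CH2:7])[C@H:3](CF)[O:9][B:8]1OCCO1`. C5-C3 forms, B8-O9 forms and C7-B8 breaks. The step drawn here, read from left to right, is a propargylboration of an aldehyde, in which the far end of the triple bond takes the carbonyl carbon over a ring of six. What else do the structures tell you? Boron leaves C7 and ends on O9, the oxygen of the aldehyde. C1-C7 rises to a double bond, C1-C5 drops from a triple to a double bond, and O9-C3 drops to a single bond. The ring of five around boron comes through the step as drawn.

Now, what does it cost to pass the saddle point? How high is the barrier, in which kind of energy, and counted from where? These are separate questions, and one saddle point carries several correct numbers. Let us fix the ground: the setting, unless another is named: electronic energy, ωB97M-V/def2-TZVP//B3LYP-D3(BJ)/def2-SVP, the gas phase, with a barrier measured from the separated molecules. The calculation finds a barrier that comes to 4.1 kcal/mol above the separated molecules, in electronic energy at ωB97M-V/def2-TZVP//B3LYP-D3(BJ)/def2-SVP in the gas phase.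

That is the bare electronic number, and you now walk through the kinds of energy in turn. What does zero-point energy do? The step then has a barrier that comes to 6.2 kcal/mol above the separated molecules, in electronic energy with zero-point energy at ωB97M-V/def2-TZVP//B3LYP-D3(BJ)/def2-SVP in the gas phase. And enthalpy? Here you meet a barrier that comes to 4.8 kcal/mol above the separated molecules, in enthalpy at ωB97M-V/def2-TZVP//B3LYP-D3(BJ)/def2-SVP in the gas phase. Free energy comes next, and the harmonic treatment gives a barrier that comes to 22.5 kcal/mol above the separated molecules, in free energy (harmonic, 1 atm) at ωB97M-V/def2-TZVP//B3LYP-D3(BJ)/def2-SVP in the gas phase. Treat the low modes after Grimme and the saddle point shows a barrier that comes to 21.5 kcal/mol above the separated molecules, in free energy (low modes after Grimme, 1 atm) at ωB97M-V/def2-TZVP//B3LYP-D3(BJ)/def2-SVP in the gas phase. One term remains. The standard state of a free energy for dissolved molecules is the fixed concentration, the same for every species, at which that free energy is quoted. Change the state and you have a barrier that comes to 19.6 kcal/mol above the separated molecules, in free energy (low modes after Grimme, 1 M) at ωB97M-V/def2-TZVP//B3LYP-D3(BJ)/def2-SVP in the gas phase.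

Now the other question: where does the count begin? Everything so far started from the separated molecules. The two partners also form a complex, and that minimum is a second zero. Take it and you read a barrier that comes to 13.7 kcal/mol above the complex of the two partners, in electronic energy at ωB97M-V/def2-TZVP//B3LYP-D3(BJ)/def2-SVP in the gas phase. With the low modes after Grimme, the free energy gives a barrier that comes to 16.4 kcal/mol above the complex of the two partners, in free energy (low modes after Grimme, 1 atm) at ωB97M-V/def2-TZVP//B3LYP-D3(BJ)/def2-SVP in the gas phase. How far apart are the two zeros? Counted from the complex of the two partners the barrier in electronic energy at B3LYP-D3(BJ)/def2-SVP in the gas phase is 14.6 kcal/mol higher than counted from the separated molecules. The depth of the complex is no sharp number here: in a double-zeta basis close partners borrow each other's basis functions, and that lowers both the complex and the transition state by a few kcal/mol against the separated molecules.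

Where does the step lead, past the saddle point? The path ends in `C=C=C(COC)[C@H](CF)OB1OCCO1`. The step shows a -33.1 kcal/mol reaction energy between the minima at the two ends of the path, in electronic energy at B3LYP-D3(BJ)/def2-SVP in the gas phase. The path closes with a -33.0 kcal/mol reaction energy between the minima at the two ends of the path, in electronic energy at ωB97M-V/def2-TZVP//B3LYP-D3(BJ)/def2-SVP in the gas phase.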